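Which bonds are made and broken, and between which atoms, can be read from the labelled reaction `CO[C@:7]12[CH:2]=[CH:5][C@H:3]([C:11](=O)[O:1]1)[CH:6]=[C:10]2SC>>CO[c:7]1[cH:2][cH:5][cH:3][cH:6][c:10]1SC.O=[C:11]=[O:1]`. The step drawn here, read from left to right, is a retro-Diels-Alder loss of carbon dioxide from the bicyclic adduct of a 2-pyrone and an alkyne. The reactant `CO[C@@:7]12[CH:2]=[CH:5][C@@H:3]([CH:6]=[C:10]1SC)[C:11](=O)[O:1]2` is one bicyclic molecule with two bridgehead carbons, C7 and C3, joined by three bridges of two atoms each. One bridge runs through C2 and C5, which are drawn with a double bond between them and each carry a hydrogen. A second runs through C10 and C6, again drawn with a double bond; C10 stands next to C7 and bears the methylthio group, and C6 stands next to C3 and carries a hydrogen. The third bridge is the lactone: O1 is attached to C7, C11 is attached to C3, and C11 also carries the carbonyl oxygen. Bridgehead C7 bears the methoxy group, and bridgehead C3 bears a hydrogen. The carbons C7, C2, C5, C3, C6 and C10 make up a six-membered ring as drawn.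

Two single bonds break, C3-C11 and C7-O1, one at each bridgehead, and the lactone bridge leaves as a unit. No bond forms between atoms that were unconnected in the reactant, and no hydrogen changes its carbon. Within the six-membered ring, C3-C5, C3-C6, C2-C7 and C7-C10 gain double-bond character, while C5-C2 and C6-C10 give up double-bond character. Outside the ring, O1-C11 rises to a double bond. What is new in `CO[c:7]1[cH:2][cH:5][cH:3][cH:6][c:10]1SC` is the benzene ring, with the methoxy group on C7 and the methylthio group on the adjacent C10; C11 and its two oxygens now form `O=C=O`.

In this class one molecule passes through the saddle point; level, geometries and harmonic frequencies: B3LYP-D3(BJ)/def2-SVP; an ideal gas, 298.15 K, 1 atm; barriers count from the reactant at its lowest located minimum. A Gibbs free energy of activation adds to the electronic barrier the changes in zero-point energy, thermal enthalpy and, times minus the temperature, entropy. This reaction's barrier: 8.9 kcal/mol in electronic energy, 7.9 kcal/mol in free energy; the correction is -1.0 kcal/mol. 163 reactions counted for the class: a median correction of -1.9 kcal/mol, four in five between -2.2 kcal/mol and -1.5 kcal/mol; here it lies over that range. What to try on a further reaction of the class: take off 1.9 kcal/mol, allow a margin of 0.4 kcal/mol; at least four cases in five stayed inside that. Here: 7.0 kcal/mol with the median correction, 7.9 kcal/mol by the calculation: 0.9 kcal/mol apart, outside the margin.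

How often such an estimate holds was counted on some computed cases of the class; for further cases it may hold less often.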